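Let us start with what is drawn. One reactant, `[CH2-:7][N+:6]#[C:8]c1ccc(F)cc1`, has a methylene end C7 with a formal negative charge, a positively charged nitrogen N6 beside it, and C8, which carries the fluorophenyl ring. The other reactant, `[CH:4]#[C:9]C(C)=O`, is an alkyne whose C9 bears an acetyl group, while C4 carries only a hydrogen. The product is `CC(=O)[C:9]1=[CH:4][C:8](c2ccc(F)cc2)=[N:6][CH2:7]1`. Its ring has five members. C8-C4 forms and C7-C9 forms, and C4-C9 and N6-C8 each drop to a double bond.

What would one say with nothing but these drawings? The forecaster reasoned that a dipole of this kind should be highly reactive, with its highest occupied orbital expected mostly on C7, a placement that is probably mistaken, since in such a nitrile ylide that orbital is usually largest on the nitrile carbon, C8. It reasoned that the acetyl group should give the alkyne a low empty orbital, so that the barrier should be small. Having placed the highest occupied orbital on C7, the forecaster judged the pairing of C7 with the acetyl-bearing C9 to be the less natural one electronically, though that pairing is probably the favoured one, and it expected the barrier to sit somewhat above the smallest such a dipole could reach. For the reaction energy, the forecaster argued that trading two pi bonds and the charge separation for two new sigma bonds should release a great deal of energy.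

Now we need a convention for the energies: energies are given in electronic energy at ωB97M-V/def2-TZVP//B3LYP-D3(BJ)/def2-SVP in the gas phase, unless something else is named, and a barrier is counted from the separated molecules. For the climb to the saddle point we write on the board a 1.9 kcal/mol barrier in electronic energy above the separated molecules at ωB97M-V/def2-TZVP//B3LYP-D3(BJ)/def2-SVP in the gas phase. On the height of that climb, the blind forecast of 9.0 kcal/mol for the barrier in electronic energy above the separated molecules at ωB97M-V/def2-TZVP//B3LYP-D3(BJ)/def2-SVP in the gas phase was 7.1 kcal/mol too high. The whole step comes with a reaction energy in electronic energy between the separate, relaxed molecules of the two sides at ωB97M-V/def2-TZVP//B3LYP-D3(BJ)/def2-SVP in the gas phase that comes to -100.8 kcal/mol. The blind forecast of -74.0 kcal/mol for the reaction energy in electronic energy between the separate, relaxed molecules of the two sides at ωB97M-V/def2-TZVP//B3LYP-D3(BJ)/def2-SVP in the gas phase was 26.8 kcal/mol too high.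

From where do we count? The two partners can form a complex on the way to the saddle point, and from that starting point the calculation finds a 6.8 kcal/mol barrier in electronic energy above the complex of the two partners at ωB97M-V/def2-TZVP//B3LYP-D3(BJ)/def2-SVP in the gas phase. At the geometry's own level, counted from the complex of the two partners the barrier in electronic energy at B3LYP-D3(BJ)/def2-SVP in the gas phase is 6.7 kcal/mol higher than counted from the separated molecules. The depth of the complex is no sharp number here: in a double-zeta basis close partners borrow each other's basis functions, and that lowers both the complex and the transition state by a few kcal/mol against the separated molecules.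

Next we keep the geometries and change the level: the barrier in electronic energy above the separated molecules in the gas phase, always with the saddle point and the minima on both sides as optimised at B3LYP-D3(BJ)/def2-SVP, comes to -2.1 kcal/mol at B3LYP-D3(BJ)/def2-SVP, 1.2 kcal/mol at M06-2X/6-311+G(d,p), 0.7 kcal/mol at ωB97X-D/def2-SVP and 1.9 kcal/mol at ωB97M-V/def2-TZVP. Against the geometry's own level, in electronic energy in the gas phase, the change from B3LYP-D3(BJ)/def2-SVP to M06-2X/6-311+G(d,p)//B3LYP-D3(BJ)/def2-SVP raises the barrier, counted from the separated molecules, by 3.3 kcal/mol. Likewise, in electronic energy in the gas phase, the change from B3LYP-D3(BJ)/def2-SVP to ωB97X-D/def2-SVP//B3LYP-D3(BJ)/def2-SVP raises the barrier, counted from the separated molecules, by 2.8 kcal/mol.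

The medium comes at the end. For the polar solvent, going from the gas phase to the SMD (solvation model based on density) continuum model of acetonitrile at B3LYP-D3(BJ)/def2-SVP, in electronic energy, moves the barrier, counted from the separated molecules, by 0.4 kcal/mol, which counts as about the same. For the other solvent, going from the gas phase to the SMD (solvation model based on density) continuum model of toluene at B3LYP-D3(BJ)/def2-SVP, in electronic energy, moves the barrier, counted from the separated molecules, by 0.7 kcal/mol, which counts as about the same.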